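What can be read off the drawn structures? The reactant `N[C@@H:5]1[CH:8]=[CH:10][N+:9]([CH2-:3])=[CH:7]1` is a five-membered ring made of C5, C8, C10, N9 and C7. C5 is the one saturated ring carbon; it carries the amino group and the hydrogen H5. N9 bears a formal positive charge, is drawn with a double bond to C7, and holds outside the ring the methylene carbon C3, which bears the formal negative charge. The product `N[c:5]1[cH:8][cH:10][n:9]([CH3:3])[cH:7]1` has the same ring atoms, a methyl group on N9 and no formal charges.

Which bonds have to change? C5-H5 breaks and C3-H5 forms, so a hydrogen that sits on a ring carbon in the reactant sits on the carbon outside the ring in the product. The atoms involved, H5, C5, C7, N9 and C3, form a ring of five at the transition state.

What would one expect from the structures alone? The forecaster reasoned that quenching the charge separation and gaining a delocalised ring would pull strongly toward the product. It reasoned that the saddle point should therefore look like the reactant. The forecaster thought that the five-atom arrangement could not bring donor, hydrogen and acceptor into a line, and that this bent shape should set the barrier. The forecaster argued that the amino lone pair would support positive character at C5, and that the carbanion, as a strong base, would need only a moderate approach. From this it expected a stretched C5-H5 bond beside a C3-H5 contact that would still be long. It also expected the breaking bond to have lost more bond order than the forming one would have gained.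

How long are the two bonds at the saddle point? For comparison, the calculation gives C5-H5 at 1.10 Å in the reactant as the data set optimised it and C3-H5 at 1.09 Å in the product as the data set optimised it. At the saddle point C5-H5 at the transition state, 1.44 Å, is shorter than C3-H5, 1.96 Å. On the breaking bond: the blind forecast of 1.32 Å for C5-H5 at the transition state came out 0.12 Å too short, which counts as a hit. On the forming bond: the forecast of 1.48 Å for C3-H5 came out 0.48 Å too short.

How far has each bond changed there? A word on the measures: charges are IAO charges and bond orders are Wiberg bond orders in the IAO basis, at B3LYP-D3(BJ)/def2-SVP on the data set's geometries. The calculation gives a bond order of 0.49 for C5-H5 at the transition state and a bond order of 0.39 for C3-H5. On each bond's share: C5-H5 stands at 46% of its change in bond order, and C3-H5 stands at 39% of its change in bond order. On the two changing bonds: the blind forecast that C5-H5 would be further along than C3-H5 at the transition state has the numbers leaning in its favour: they put C5-H5 ahead, though not by enough on every measure for a firm call. On where the saddle point stands between the two sides: the saddle point is central.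

What kind of particle is the hydrogen in this picture? The calculation gives 0.13 e on H5 in the reactant as the data set optimised it and -0.01 e on H5 at the transition state. For the receiving carbon it gives -0.38 e on C3 in the reactant as the data set optimised it and -0.34 e on C3 at the transition state.

How high is the barrier? A convention comes before the number: energies are given in electronic energy at ωB97X-D3/def2-TZVP in the gas phase, unless something else is named, and a barrier is counted from the reactant as the data set optimised it. The data set of Grambow, Pattanaik and Green gives the geometries and the energies at ωB97X-D3/def2-TZVP; ours, on these geometries, are the bond orders, the charges and any energy named at B3LYP-D3(BJ)/def2-SVP; for the saddle point the set checked that the motion of the imaginary mode fits the bonds that change, and it reports no path followed down from it. The data set lists this step in the opposite direction: the side told here as the reactant is the one that it lists as the product, and the barrier told here is counted from the data set's own energies of the saddle point and of that side. The calculation gives a barrier in electronic energy at ωB97X-D3/def2-TZVP in the gas phase (above the reactant as the data set optimised it) that comes to 52.7 kcal/mol. On the height: the blind forecast of 24.0 kcal/mol for the barrier in electronic energy at ωB97X-D3/def2-TZVP in the gas phase (above the reactant as the data set optimised it) came out 28.7 kcal/mol too low.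

How do the two sides compare? The calculation gives a reaction energy in electronic energy at ωB97X-D3/def2-TZVP in the gas phase (between the two sides as the data set optimised them) that comes to -57.5 kcal/mol. For the way back it gives a reverse barrier of 110.1 kcal/mol in electronic energy at ωB97X-D3/def2-TZVP in the gas phase (above the product as the data set optimised it).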